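The bonds that have to be made and broken come straight off the labels of `Brc1ccc([C:7]2=[CH:5][C@@H:2]3O[C@H:6]2[CH:8]=[CH:4]3)cc1>>Brc1ccc([C:7]#[CH:5])cc1.o1[cH:2][cH:4][cH:8][cH:6]1`. As drawn, from left to right, this step is a retro-Diels-Alder loss of an alkyne from a 7-oxanorbornadiene to a furan. Two bonds break, C2-C5 and C6-C7, and no new bond forms between atoms that start apart: every other change is a change of order along a bond already there. The reactant has a skeleton of six ring carbons and one oxygen. C2, C5, C7, C6, C8 and C4 make up a six-membered carbon ring, and the oxygen bridges C2 and C6 across it. C2 and C6 are the two bridgeheads, and each carries one hydrogen. Two carbon bridges of two atoms each run between them. One is C7-C5, drawn as a double bond; C5 bears one hydrogen, and C7 bears the para-bromophenyl group, the one substituent on the skeleton. The other is C4-C8, also drawn as a double bond, with one hydrogen on each carbon. Each bond that breaks joins a bridgehead to the substituted bridge: C2-C5 at its hydrogen-bearing carbon, C6-C7 at its aryl-bearing carbon. With those two bonds gone, the skeleton has become two molecules. One is the furan `[cH:8]1[cH:4][cH:2]o[cH:6]1`, a five-membered ring of the oxygen with C2, C4, C8 and C6, in which C2-C4 and C8-C6 each rise to a double bond and C4-C8 drops to a single bond. The other is the alkyne `[CH:5]#[C:7]c1ccc(Br)cc1`, in which C7-C5 rises to a triple bond, with its hydrogen on C5 and the para-bromophenyl group on C7.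

Barriers from the reactant at its lowest located minimum, in electronic energy, in the gas phase, on geometries optimised at B3LYP-D3(BJ)/def2-SVP. From B3LYP-D3(BJ)/def2-SVP to ωB97M-V/def2-TZVP this step's barrier goes from 35.2 kcal/mol to 41.8 kcal/mol: by +6.6 kcal/mol. Among the 153 steps of its class computed alike the median move is +5.4 kcal/mol; between +3.9 kcal/mol and +7.1 kcal/mol lie eight of ten: this step lies inside that span. A next step of this class computed alike: its barrier at B3LYP-D3(BJ)/def2-SVP plus the class's median, give or take 1.7 kcal/mol, is what to expect at ωB97M-V/def2-TZVP: it held in eight of ten or more of these steps. On this step itself 35.2 kcal/mol with the median added gives 40.6 kcal/mol, 1.2 kcal/mol from the 41.8 kcal/mol at ωB97M-V/def2-TZVP: within that allowance.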